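I start with what the forecaster could see. It had the two drawn molecules, the bonds that change, the level and the medium. It saw no energy, no length, no bond order.

I lay out the same drawings. The reaction is `C/[N+:3]([CH2-:6])=[CH:1]/C#N.COC(=O)[CH:9]=[CH2:4]>>COC(=O)[C@H:9]1[C@H:1](C#N)[N:3](C)[CH2:6][CH2:4]1`. Partner A is `[CH2-:6]/[N+:3](C)=[CH:1]\C#N`, which bears C1, N3 and C6, and partner B is `[CH2:4]=[CH:9]C(=O)OC`, which bears C4 and C9. In partner A, N3 carries a methyl group and joins two carbons. C1 bears the cyano group. C6 is a bare methylene end with the formal negative charge. In partner B, C9 bears the ester group and C4 is the open methylene end. C1-C9 forms and C6-C4 forms. The product is `COC(=O)[C@@H]1CCN(C)[C@H]1C#N`, a five-membered ring with one nitrogen in it.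

Now the forecast, step by step. The forecaster reasoned that partner A would give electrons and that partner B would take them. It reasoned that C6 should be the readier end of partner A to attack, with nothing on it to spread its charge. The forecaster thought that the cyano group would draw charge away from C1. On partner B it expected C4 to be the end most depleted by the ester group. The forecaster concluded that C6-C4 should be the tighter contact at the saddle point and that C1-C9 should stay long. It expected a step that releases energy over a low barrier. The forecaster inferred that the saddle point would then lie early, and that both contacts would still be long.

I commit to geometry before anything else. I take the bond at the cyano-bearing carbon. The optimised saddle point, endo and with the ester carbonyl group s-cis to the reacting double bond beside it, has C1-C9 measuring 2.65 Å at the transition state. On this contact, the forecast of 2.55 Å for C1-C9 came out 0.10 Å too short, which counts as a hit. I move to the methylene end of partner A. There I find C6-C4 measuring 2.26 Å. The forecast of 2.20 Å for C6-C4 came out 0.06 Å too short, which counts as a hit. For scale I note the closed ring, with C1-C9 measuring 1.59 Å at the product end of the path and C6-C4 measuring 1.55 Å.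

Next question: how far has the bonding come? One convention is needed: by bond order is meant the Wiberg bond order in the IAO basis, by charge the IAO charge, at B3LYP-D3(BJ)/def2-SVP. The computed saddle point carries a C1-C9 bond order of 0.16 at the transition state and a C6-C4 bond order of 0.33. Counted as progress, the two forming bonds have made 21% of their change in bond order on average. Where on the path does that put the saddle point? The blind forecast that the transition state would be early holds: the saddle point is early.

Now the energies. I fix the bookkeeping once: barriers are counted from the separated molecules; unless something else is named they are given in electronic energy, in the gas phase, at ωB97M-V/def2-TZVP//B3LYP-D3(BJ)/def2-SVP. I look at the end of the reaction before the top. The ring closure comes with a reaction energy of -63.4 kcal/mol in electronic energy between the separate, relaxed molecules of the two sides at ωB97M-V/def2-TZVP//B3LYP-D3(BJ)/def2-SVP in the gas phase. Then the cost of bending each partner and what they get back. In the calculation, the 6.6 kcal/mol of electronic energy to distort partner A, the 4.1 kcal/mol of electronic energy to distort partner B and the electronic interaction energy of -19.9 kcal/mol between them add up to the barrier of -9.2 kcal/mol in electronic energy above the separated molecules at B3LYP-D3(BJ)/def2-SVP in the gas phase. One more value remains. For the same saddle point I obtain a barrier in electronic energy above the separated molecules at ωB97M-V/def2-TZVP//B3LYP-D3(BJ)/def2-SVP in the gas phase that comes to -4.6 kcal/mol. As to the height, the blind forecast of 8.0 kcal/mol for the barrier in electronic energy above the separated molecules at ωB97M-V/def2-TZVP//B3LYP-D3(BJ)/def2-SVP in the gas phase came out 12.6 kcal/mol too high.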